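`O=[N+]([O-])/[CH:4]=[CH:8]/[CH:7]=[CH2:1].c1cc(C[CH:3]=[O:5])co1`

Reading the drawing: C4 carries the nitro group and sits at one end of a chain of four carbons, with double bonds between C4 and C8 and between C7 and C1. C1 is a plain methylene end. C3 is the aldehyde carbon, double-bonded to O5, and a methylene group links it to a furan ring.

The step as drawn: `O=[N+]([O-])/[CH:4]=[CH:8]/[CH:7]=[CH2:1].c1cc(C[CH:3]=[O:5])co1>>O=[N+]([O-])[C@@H:4]1[CH:8]=[CH:7][CH2:1][C@H:3](Cc2ccoc2)[O:5]1`

The step drawn here, read from left to right, is a hetero-Diels-Alder reaction of a diene with a heterodienophile.

C1-C3 and C4-O5 form, closing a six-membered ring in the product. C3-O5 drops to a single bond, C1-C7 and C8-C4 drop to single bonds, and C7-C8 rises to a double bond.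

The forecaster reasoned that the nitro group made the diene a poor donor toward the carbonyl. It thought the aldehyde was electron-poor as well, and it inferred a mismatch in both directions. The strong carbonyl pi bond should add to the cost, and a carbon-oxygen bond forming on the nitro-bearing carbon should add to it again. On the reaction energy the forecaster reasoned that swapping two pi bonds for two sigma bonds would release energy. It expected less release than in an all-carbon case, and it argued that the strong carbonyl pi bond and the lost conjugation of the nitro group would both cut into it.

Now the energies: what follows is electronic energy at ωB97M-V/def2-TZVP on geometries from B3LYP-D3(BJ)/def2-SVP in the gas phase, with each barrier counted from the separated molecules, wherever nothing else is named. The climb to the saddle point comes out as a 26.0 kcal/mol barrier above the separated molecules, in electronic energy at ωB97M-V/def2-TZVP//B3LYP-D3(BJ)/def2-SVP in the gas phase. The blind forecast of 29.0 kcal/mol for the barrier in electronic energy above the separated molecules at ωB97M-V/def2-TZVP//B3LYP-D3(BJ)/def2-SVP in the gas phase lies 3.0 kcal/mol over the calculated value.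

Same saddle point, other kinds of energy. Zero-point energy comes in next, giving a 28.3 kcal/mol barrier above the separated molecules, in electronic energy with zero-point energy at ωB97M-V/def2-TZVP//B3LYP-D3(BJ)/def2-SVP in the gas phase. The enthalpy of activation is the enthalpy of the saddle point minus that of the separated molecules, so electronic energy plus zero-point and thermal terms, with no entropy term. Its value is a 27.2 kcal/mol barrier above the separated molecules, in enthalpy at ωB97M-V/def2-TZVP//B3LYP-D3(BJ)/def2-SVP in the gas phase. Free energy is the next kind, and the calculation has a 42.4 kcal/mol barrier above the separated molecules, in free energy (harmonic, 1 atm) at ωB97M-V/def2-TZVP//B3LYP-D3(BJ)/def2-SVP in the gas phase. Treating the low modes after Grimme brings a 43.0 kcal/mol barrier above the separated molecules, in free energy (low modes after Grimme, 1 atm) at ωB97M-V/def2-TZVP//B3LYP-D3(BJ)/def2-SVP in the gas phase. Changing the standard state brings a 40.5 kcal/mol barrier above the separated molecules, in free energy (harmonic, 1 M) at ωB97M-V/def2-TZVP//B3LYP-D3(BJ)/def2-SVP in the gas phase. With both changes the figure is a 41.2 kcal/mol barrier above the separated molecules, in free energy (low modes after Grimme, 1 M) at ωB97M-V/def2-TZVP//B3LYP-D3(BJ)/def2-SVP in the gas phase. For the reference used in these notes' shifts, going from electronic energy to enthalpy at B3LYP-D3(BJ)/def2-SVP in the gas phase raises the barrier, counted from the separated molecules, by 1.2 kcal/mol.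

Next question: what do other levels give on the same structures? With the saddle point and the minima on both sides kept as optimised at B3LYP-D3(BJ)/def2-SVP, the barrier in electronic energy above the separated molecules in the gas phase comes to 20.1 kcal/mol at B3LYP-D3(BJ)/def2-SVP, 30.8 kcal/mol at B3LYP/6-31G(d), 24.8 kcal/mol at B3LYP-D3(BJ)/def2-TZVP and 26.0 kcal/mol at ωB97M-V/def2-TZVP. With B3LYP-D3(BJ)/def2-SVP as the reference, B3LYP/6-31G(d)//B3LYP-D3(BJ)/def2-SVP gives a barrier, counted from the separated molecules, that is 10.7 kcal/mol higher, in electronic energy in the gas phase. Beside it, with B3LYP-D3(BJ)/def2-SVP as the reference, B3LYP-D3(BJ)/def2-TZVP//B3LYP-D3(BJ)/def2-SVP gives a barrier, counted from the separated molecules, that is 4.7 kcal/mol higher, in electronic energy in the gas phase.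

Continuum solvent comes last. Going from the gas phase to a conductor-like polarizable continuum model of toluene at B3LYP-D3(BJ)/def2-SVP, in electronic energy, raises the barrier, counted from the separated molecules, by 1.4 kcal/mol, and going from the gas phase to the SMD (solvation model based on density) continuum model of toluene at B3LYP-D3(BJ)/def2-SVP, in electronic energy, raises the barrier, counted from the separated molecules, by 1.7 kcal/mol. Going from the gas phase to a conductor-like polarizable continuum model of acetonitrile at B3LYP-D3(BJ)/def2-SVP, in electronic energy, raises the barrier, counted from the separated molecules, by 2.5 kcal/mol, and going from the gas phase to the SMD (solvation model based on density) continuum model of acetonitrile at B3LYP-D3(BJ)/def2-SVP, in electronic energy, raises the barrier, counted from the separated molecules, by 2.0 kcal/mol.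

The step ends in the product. The path shows a reaction energy of -18.4 kcal/mol between the minima at the two ends of the path, in electronic energy at B3LYP-D3(BJ)/def2-SVP in the gas phase. It also shows a reaction energy of -22.1 kcal/mol between the minima at the two ends of the path, in electronic energy at ωB97M-V/def2-TZVP//B3LYP-D3(BJ)/def2-SVP in the gas phase. The two sides show a reaction energy of -29.7 kcal/mol between the separate, relaxed molecules of the two sides, in electronic energy at ωB97M-V/def2-TZVP//B3LYP-D3(BJ)/def2-SVP in the gas phase. On this last quantity, the blind forecast of -14.0 kcal/mol for the reaction energy in electronic energy between the separate, relaxed molecules of the two sides at ωB97M-V/def2-TZVP//B3LYP-D3(BJ)/def2-SVP in the gas phase lies 15.7 kcal/mol over the calculated value.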